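Question: for the step `C1CC(NC([C:1](CCCCn2cnc3[C@H](CN=CNc23)O)C)=O)CCC1.[CH2:7]=[CH:2]C(OC)=O>>C(CC[C@:1](C(NC1CCCCC1)=O)([CH2:7][CH:2]C(=O)OC)C)Cn1c2c([C@H](CN=CN2)O)nc1`, how high does the barrier lie, and how long is the forming bond at the transition state?

C1 carries a methyl group, a four-carbon chain ending on a ring nitrogen, and the carbonyl of a cyclohexyl amide. C7 is the unsubstituted methylene end of the alkene, and its neighbour C2 bears the methyl ester group. C1-C7 is the one new bond, no bond breaks as drawn, C7-C2 becomes a single bond, and C2 is the radical centre in the product. The change drawn is an attack of a carbon radical on an alkene that carries an acceptor group.

The forecaster reasoned that the radical at C1 was stabilised by delocalisation into the amide and hindered by its substituents. Both features should raise the barrier above that of a simple alkyl radical. Attack at the unsubstituted C7 should limit the cost of the hindrance. The forecaster thought that some binding between the partners might be lost at the transition state, which would raise the barrier slightly. It reasoned that a stabilised radical would release less energy, and that the transition state should be early but not extremely so. The forming C1-C7 bond should remain long and slightly stretched by the hindrance at C1.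

For the two bonds that matter, the calculation gives a C1-C7 length of 2.24 Å in the transition structure, with C7-C2 of length 1.36 Å in the transition structure. The guess of 2.27 Å for C1-C7 ended up 0.03 Å too long. The alkene bond can be set beside this, with C7-C2 measuring 1.32 Å at the reactant end and C7-C2 measuring 1.48 Å at the product end of the path.

A neural network potential named OrbMol v2 produced both energies and geometries. Barriers start from the two partners' complex, as gas-phase electronic energy.

The addition of C1 to C7 has a barrier that comes to 9.2 kcal/mol. The blind forecast of 10.0 kcal/mol for the barrier ended up 0.8 kcal/mol too high. The calculation gives the step a -18.7 kcal/mol reaction energy between the two end minima. The start is one located arrangement of the partners, in one conformer, which need not be the lowest. The potential approximates ωB97M-V in def2-TZVPD.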